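Start with what you can read straight off the drawing: `c1ccc([C:9]#[N+:7][S-:3])cc1.C1CC([CH:2]=[CH2:8])C1>>c1ccc([C:9]2=[N:7][S:3][CH2:8][C@@H:2]2C2CCC2)cc1`. On the left, C9 carries a phenyl ring, and N7 links it to S3. In the alkene, C2 carries a cyclobutyl ring, and C8 is a bare methylene end. What has to happen? C9-C2 forms, and S3-C8 forms. The product is drawn with a five-membered ring. The step drawn here, read from left to right, is a 1,3-dipolar cycloaddition of a nitrile sulfide to an alkene.

How high should the barrier be? The forecaster reasoned that a nitrile sulfide is a reactive dipole with a small frontier-orbital gap to a plain alkene. It reasoned that the transition state should be reachable without much distortion. Conjugation with the phenyl group should raise the barrier a little. The cyclobutyl group on C2 should add a small cost as well. And the energy of the whole step? The forecaster argued that two new sigma bonds replace pi bonding, and it expected the step to be exothermic because the dipole should lie high in energy.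

Now put a figure on it. Here the level is ωB97M-V/def2-TZVP//B3LYP-D3(BJ)/def2-SVP in the gas phase, energies are told in electronic energy and a barrier is measured from the separated molecules, save where something else is named. For the saddle point the calculation arrives at a barrier that comes to 9.2 kcal/mol in electronic energy above the separated molecules at ωB97M-V/def2-TZVP//B3LYP-D3(BJ)/def2-SVP in the gas phase. The blind forecast of 14.0 kcal/mol for the barrier in electronic energy above the separated molecules at ωB97M-V/def2-TZVP//B3LYP-D3(BJ)/def2-SVP in the gas phase proved 4.8 kcal/mol too high.

Is that the only figure you may quote? Take the kinds of energy in turn. With zero-point energy you reach a barrier that comes to 10.2 kcal/mol in electronic energy with zero-point energy above the separated molecules at ωB97M-V/def2-TZVP//B3LYP-D3(BJ)/def2-SVP in the gas phase. Enthalpy comes next, with a barrier that comes to 9.7 kcal/mol in enthalpy above the separated molecules at ωB97M-V/def2-TZVP//B3LYP-D3(BJ)/def2-SVP in the gas phase. Free energy follows, with a barrier that comes to 22.6 kcal/mol in free energy (harmonic, 1 atm) above the separated molecules at ωB97M-V/def2-TZVP//B3LYP-D3(BJ)/def2-SVP in the gas phase. Handling the low modes after Grimme leaves you with a barrier that comes to 23.6 kcal/mol in free energy (low modes after Grimme, 1 atm) above the separated molecules at ωB97M-V/def2-TZVP//B3LYP-D3(BJ)/def2-SVP in the gas phase. What about the standard state? For a free energy in a liquid medium, it is the reference concentration at which each dissolved species is counted, in place of a reference gas pressure. Moving to that reference gives a barrier that comes to 21.7 kcal/mol in free energy (low modes after Grimme, 1 M) above the separated molecules at ωB97M-V/def2-TZVP//B3LYP-D3(BJ)/def2-SVP in the gas phase. The harmonic treatment on the same reference shows a barrier that comes to 20.7 kcal/mol in free energy (harmonic, 1 M) above the separated molecules at ωB97M-V/def2-TZVP//B3LYP-D3(BJ)/def2-SVP in the gas phase.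

Everything so far starts at the separated molecules. Where else can you start? The two partners also form a complex, a minimum at the reactant end of the path. From that minimum you find a barrier that comes to 14.8 kcal/mol in electronic energy above the complex of the two partners at ωB97M-V/def2-TZVP//B3LYP-D3(BJ)/def2-SVP in the gas phase. Free energy from the same zero gives a barrier that comes to 16.6 kcal/mol in free energy (low modes after Grimme, 1 M) above the complex of the two partners at ωB97M-V/def2-TZVP//B3LYP-D3(BJ)/def2-SVP in the gas phase.

Where does the step lead? The path ends at a reaction energy of -45.9 kcal/mol in electronic energy between the minima at the two ends of the path at ωB97M-V/def2-TZVP//B3LYP-D3(BJ)/def2-SVP in the gas phase. The geometry level shows a reaction energy of -36.6 kcal/mol in electronic energy between the minima at the two ends of the path at B3LYP-D3(BJ)/def2-SVP in the gas phase. The calculation also finds a reaction energy of -51.5 kcal/mol in electronic energy between the separate, relaxed molecules of the two sides at ωB97M-V/def2-TZVP//B3LYP-D3(BJ)/def2-SVP in the gas phase. The blind forecast of -52.0 kcal/mol for the reaction energy in electronic energy between the separate, relaxed molecules of the two sides at ωB97M-V/def2-TZVP//B3LYP-D3(BJ)/def2-SVP in the gas phase proved 0.5 kcal/mol too low, which counts as a hit.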